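The groups on the reacting atoms can be read straight from the drawn reaction `C[CH2:3][OH:4].COC[C:6](c1ccccc1)=[O:2]>>C[CH:3]=[O:4].COC[C@H:6](c1ccccc1)[OH:2]`. In the alcohol `C[CH2:3][OH:4]`, C3 bears a methyl group, the oxygen O4 and the hydrogen H3, and O4 bears H4. In the other reactant, `COC[C:6](=[O:2])c1ccccc1`, the carbonyl carbon C6 is double-bonded to O2 and carries a phenyl ring and a methoxymethyl group. As drawn, from left to right, this step is an uncatalysed transfer of two hydrogens from an alcohol to a carbonyl group. H3 passes from carbon to carbon: H3-C3 breaks and H3-C6 forms. H4 passes from oxygen to oxygen: O4-H4 breaks and H4-O2 forms. C3-O4 rises to a double bond in `CC=O`, and C6-O2 drops to a single bond in `COC[C@@H:6]([OH:2])c1ccccc1`, where C6 holds four different groups.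

The saddle point of this step and the minima on both sides were optimised at B3LYP-D3(BJ)/def2-SVP in the gas phase; every other level here is a single point on those structures. How high is the barrier at the geometry's own level, and what separates the two sides in energy? How far do these numbers differ at the other levels? Unless something else is named, barriers are counted from the separated molecules and given in electronic energy, in the gas phase, at B3LYP-D3(BJ)/def2-SVP. The calculation gives a 21.6 kcal/mol barrier in electronic energy above the separated molecules at B3LYP-D3(BJ)/def2-SVP in the gas phase. The step as drawn has a reaction energy of 3.0 kcal/mol in electronic energy between the separate, relaxed molecules of the two sides at B3LYP-D3(BJ)/def2-SVP in the gas phase.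

The next level has the functional of the geometry's level with another basis set. What barrier belongs to the saddle point there? These single points yield a 25.0 kcal/mol barrier in electronic energy above the separated molecules at B3LYP-D3(BJ)/6-31G(d)//B3LYP-D3(BJ)/def2-SVP in the gas phase. From B3LYP-D3(BJ)/def2-SVP to B3LYP-D3(BJ)/6-31G(d)//B3LYP-D3(BJ)/def2-SVP the barrier, counted from the separated molecules, rises by 3.4 kcal/mol; both barriers are in electronic energy in the gas phase. For the two sides, the same single points yield a reaction energy of 4.0 kcal/mol in electronic energy between the separate, relaxed molecules of the two sides at B3LYP-D3(BJ)/6-31G(d)//B3LYP-D3(BJ)/def2-SVP in the gas phase.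

The third level differs from the geometry's level in both functional and basis set. What does it assign to the same saddle point and to the two sides? Its single points place on the step a 28.6 kcal/mol barrier in electronic energy above the separated molecules at M06-2X/def2-TZVP//B3LYP-D3(BJ)/def2-SVP in the gas phase. From B3LYP-D3(BJ)/def2-SVP to M06-2X/def2-TZVP//B3LYP-D3(BJ)/def2-SVP the barrier, counted from the separated molecules, rises by 7.0 kcal/mol; both barriers are in electronic energy in the gas phase. The step as drawn then carries a reaction energy of 1.8 kcal/mol in electronic energy between the separate, relaxed molecules of the two sides at M06-2X/def2-TZVP//B3LYP-D3(BJ)/def2-SVP in the gas phase.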